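Which end of `ClC#[N+][N-]c1ccccc1` bonds to which carbon of `CC#CCO`, and how can we reason that out?

Let us begin with the drawings, this time with labels: `Cl[C:6]#[N+:7][N-:3]c1ccccc1` and `C[C:4]#[C:2]CO`. In the nitrile imine, C6 carries the chlorine, N3 carries the phenyl ring, and N7 stands between them. In the alkyne, C4 carries the methyl group and C2 carries the hydroxymethyl group, and these two carbons share the triple bond. So each reacting atom at the ends of the dipole has one group on it, and each alkyne carbon has one group on it as well.

Now look at the fork. The ends of the dipole are C6 and N3, the alkyne offers C2 and C4, and there are two ways to pair them. Path 1 forms C6-C4 and N3-C2, as drawn here: `Cl[C:6]#[N+:7][N-:3]c1ccccc1.C[C:4]#[C:2]CO>>C[c:4]1[c:6](Cl)[n:7][n:3](-c2ccccc2)[c:2]1CO`. Path 2 forms C6-C2 and N3-C4, as drawn here: `Cl[C:6]#[N+:7][N-:3]c1ccccc1.C[C:4]#[C:2]CO>>C[c:4]1[n:3](-c2ccccc2)[n:7][c:6](Cl)[c:2]1CO`. Either way two bonds form and a five-membered ring closes. The same atoms end up in the ring, and the paths differ in where the groups land. Path 1 places the hydroxymethyl group on the ring carbon next to N3, and the methyl group on the ring carbon next to C6. Path 2 places the methyl group next to N3, and the hydroxymethyl group next to the chlorine-bearing C6.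

What would one expect from these drawings alone? The forecaster reasoned that the carbon end of the dipole would seek the alkyne carbon with the greater acceptor character. It reasoned that the hydroxymethyl group would withdraw mildly and leave that character on C4, which would favour forming C6-C4. The forecaster expected an extra effect from the hydroxyl group in the gas phase. The forecaster pictured the hydroxyl on C2 reaching toward the lone pair of N3 on path 1. It thought that on path 2 the hydroxyl could at best lean toward the chlorine. The forecaster expected that path 1 would have the lower barrier, and it guessed a figure for the gap between the two paths.

The level is ωB97M-V/def2-TZVP//B3LYP-D3(BJ)/def2-SVP in the gas phase and the energies are given in electronic energy, unless something else is named; a barrier is counted from the separated molecules. On the two barriers: the blind forecast that path 1 would have the lower barrier holds: the barrier in electronic energy above the separated molecules at ωB97M-V/def2-TZVP//B3LYP-D3(BJ)/def2-SVP in the gas phase on path 1, 2.7 kcal/mol, is lower than that on path 2, 5.0 kcal/mol. The blind forecast of 1.5 kcal/mol for the gap by which path 1 would lie below the other, both barriers taken in electronic energy above the separated molecules at ωB97M-V/def2-TZVP//B3LYP-D3(BJ)/def2-SVP in the gas phase, came out 0.8 kcal/mol too small, which counts as a hit.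

Now let us follow each path to its saddle point, one at a time. By bond order is meant the Wiberg bond order in the IAO basis, at B3LYP-D3(BJ)/def2-SVP. Take path 1 and its pair of new bonds. The optimised structure has C6-C4 at 2.29 Å and N3-C2 at 2.66 Å at the transition state of path 1. C6-C4 has made 17% of its change in bond order, and N3-C2 has made 10% of its change in bond order.

Then comes path 2, with the pairing swapped. Here the optimised structure has C6-C2 at 2.36 Å and N3-C4 at 2.60 Å at the transition state of path 2. C6-C2 has made 15% of its change in bond order, and N3-C4 has made 10% of its change in bond order. At the transition state of path 2, C6-C2 and N3-C4 are about equally far along. The transition state is early in both paths.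

Set the two paths side by side. In the calculation, the barrier in electronic energy above the separated molecules at ωB97M-V/def2-TZVP//B3LYP-D3(BJ)/def2-SVP in the gas phase of path 2 lies 2.3 kcal/mol above that of path 1. Path 1 is favoured over path 2, of the paths computed.

A second pair of numbers comes from the method of the geometries: the barrier in electronic energy above the separated molecules at B3LYP-D3(BJ)/def2-SVP in the gas phase on path 2, 0.7 kcal/mol, is higher than that on path 1, -5.1 kcal/mol.

Finally, look at the two products, `Cc1c(Cl)nn(-c2ccccc2)c1CO` and `Cc1c(CO)c(Cl)nn1-c1ccccc1`: the reaction energy in electronic energy between the separate, relaxed molecules of the two sides at ωB97M-V/def2-TZVP//B3LYP-D3(BJ)/def2-SVP in the gas phase on path 1, -116.2 kcal/mol, and that on path 2, -116.2 kcal/mol, are about the same.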